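What actually sits on the reacting atoms? The reaction as drawn is `[CH3:6][OH:7].FC(F)(F)[C:9](c1ccccn1)=[O:1]>>[CH2:6]=[O:7].FC(F)(F)[C@H:9](c1ccccn1)[OH:1]`. C9 carries the carbonyl oxygen O1, a trifluoromethyl group and a pyridine ring joined through the ring carbon next to nitrogen. C6 is the carbon of methanol: it bears O7 and three hydrogens, one of them H6, and O7 bears H7.

As drawn, from left to right, this step is an uncatalysed transfer of two hydrogens from an alcohol to a carbonyl group.

What has to change? H6-C6 breaks and H6-C9 forms; O7-H7 breaks and H7-O1 forms. C6-O7 rises to a double bond and C9-O1 drops to a single bond.

What might one expect from these structures alone? The forecaster reasoned that the trifluoromethyl group would make the carbonyl carbon very electrophilic. The forecaster expected the pyridine ring to do the same to a lesser extent. The forecaster judged methanol a poor hydrogen donor. It argued that uncatalysed cyclic transfers should be intrinsically costly, but that the activated ketone should bring the barrier toward the lower end of their range. It reasoned that reducing this ketone should release somewhat more than oxidising methanol would cost, so the step should be downhill.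

A sceptic asks next what a barrier is counted from, and in which energy: barriers are counted from the separated molecules; unless something else is named they are given in electronic energy, in the gas phase, at ωB97M-V/def2-TZVP//B3LYP-D3(BJ)/def2-SVP. The calculation arrives at a barrier of 28.5 kcal/mol in electronic energy above the separated molecules at ωB97M-V/def2-TZVP//B3LYP-D3(BJ)/def2-SVP in the gas phase. On this height, the blind forecast of 32.0 kcal/mol for the barrier in electronic energy above the separated molecules at ωB97M-V/def2-TZVP//B3LYP-D3(BJ)/def2-SVP in the gas phase came out 3.5 kcal/mol too high.

Is bare electronic energy the whole story? Zero-point energy is the vibrational energy that a molecule keeps even in its lowest vibrational state. With that term in place, the calculation has a barrier of 25.7 kcal/mol in electronic energy with zero-point energy above the separated molecules at ωB97M-V/def2-TZVP//B3LYP-D3(BJ)/def2-SVP in the gas phase. Next comes a barrier of 24.7 kcal/mol in enthalpy above the separated molecules at ωB97M-V/def2-TZVP//B3LYP-D3(BJ)/def2-SVP in the gas phase. The sequence goes on to a barrier of 37.2 kcal/mol in free energy (harmonic, 1 atm) above the separated molecules at ωB97M-V/def2-TZVP//B3LYP-D3(BJ)/def2-SVP in the gas phase. How much hangs on the low modes? Their treatment brings a barrier of 37.9 kcal/mol in free energy (low modes after Grimme, 1 atm) above the separated molecules at ωB97M-V/def2-TZVP//B3LYP-D3(BJ)/def2-SVP in the gas phase. And the standard state? That choice brings a barrier of 35.3 kcal/mol in free energy (harmonic, 1 M) above the separated molecules at ωB97M-V/def2-TZVP//B3LYP-D3(BJ)/def2-SVP in the gas phase. Both changes at once leave a barrier of 36.0 kcal/mol in free energy (low modes after Grimme, 1 M) above the separated molecules at ωB97M-V/def2-TZVP//B3LYP-D3(BJ)/def2-SVP in the gas phase.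

How much hangs on the method? On the geometries optimised at B3LYP-D3(BJ)/def2-SVP, the saddle point's and those of the minima on both sides, the barrier in electronic energy above the separated molecules in the gas phase comes to 19.7 kcal/mol at B3LYP-D3(BJ)/def2-SVP, 23.7 kcal/mol at B3LYP-D3(BJ)/6-31G(d), 25.6 kcal/mol at B3LYP-D3(BJ)/def2-TZVP, 26.4 kcal/mol at M06-2X/6-31G(d) and 28.5 kcal/mol at ωB97M-V/def2-TZVP. Each of the other levels can be set against the level of the geometry. In electronic energy in the gas phase, the change from B3LYP-D3(BJ)/def2-SVP to B3LYP-D3(BJ)/6-31G(d)//B3LYP-D3(BJ)/def2-SVP raises the barrier, counted from the separated molecules, by 4.0 kcal/mol. Likewise, in electronic energy in the gas phase, the change from B3LYP-D3(BJ)/def2-SVP to B3LYP-D3(BJ)/def2-TZVP//B3LYP-D3(BJ)/def2-SVP raises the barrier, counted from the separated molecules, by 5.9 kcal/mol. In the same way, in electronic energy in the gas phase, the change from B3LYP-D3(BJ)/def2-SVP to M06-2X/6-31G(d)//B3LYP-D3(BJ)/def2-SVP raises the barrier, counted from the separated molecules, by 6.7 kcal/mol.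

What does a surrounding continuum do? Going from the gas phase to a conductor-like polarizable continuum model of toluene at B3LYP-D3(BJ)/def2-SVP, in electronic energy, raises the barrier, counted from the separated molecules, by 1.6 kcal/mol. In turn, going from the gas phase to the SMD (solvation model based on density) continuum model of toluene at B3LYP-D3(BJ)/def2-SVP, in electronic energy, raises the barrier, counted from the separated molecules, by 1.2 kcal/mol. A second pair of continuum models remains. Going from the gas phase to a conductor-like polarizable continuum model of acetonitrile at B3LYP-D3(BJ)/def2-SVP, in electronic energy, raises the barrier, counted from the separated molecules, by 2.8 kcal/mol. Finally, going from the gas phase to the SMD (solvation model based on density) continuum model of acetonitrile at B3LYP-D3(BJ)/def2-SVP, in electronic energy, raises the barrier, counted from the separated molecules, by 1.9 kcal/mol.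

Where does the step lead? The path ends with a reaction energy in electronic energy between the minima at the two ends of the path at B3LYP-D3(BJ)/def2-SVP in the gas phase that comes to -2.1 kcal/mol. The calculation also finds a reaction energy in electronic energy between the minima at the two ends of the path at ωB97M-V/def2-TZVP//B3LYP-D3(BJ)/def2-SVP in the gas phase that comes to -3.2 kcal/mol. The two sides show a reaction energy in electronic energy between the separate, relaxed molecules of the two sides at ωB97M-V/def2-TZVP//B3LYP-D3(BJ)/def2-SVP in the gas phase that comes to -3.5 kcal/mol. The blind forecast of -5.0 kcal/mol for the reaction energy in electronic energy between the separate, relaxed molecules of the two sides at ωB97M-V/def2-TZVP//B3LYP-D3(BJ)/def2-SVP in the gas phase came out 1.5 kcal/mol too low, which counts as a hit.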